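What can be read off the drawing alone? The reactant `C[C:8]1([CH3:3])[C@H:1]([O-:6])C[NH2+:9]1` is a four-membered ring that holds the ammonium nitrogen N9, the quaternary carbon C8, the carbon C1 and one methylene group. C8 bears two methyl groups, one of them C3 with the hydrogen H3. C1 bears the negatively charged oxygen O6. The product `C[C:8](=[CH2:3])[CH:1](C[NH2:9])[OH:6]` is an open chain without formal charges. Setting the two drawings side by side, O6-H3 forms, C3-H3 breaks, C8-N9 breaks, and C8-C3 rises to a double bond.

How high a barrier would one expect from that? The forecaster reasoned that the opposite charges are cancelled, that the small ring is opened, and that a strong base meets a good leaving group. It reasoned that the driving force is therefore very large, so that the transition state should be early and the barrier low. With so early a saddle point the forecaster expected C3-H3 to be stretched only slightly and O6-H3 to remain fairly long. The forecaster argued that in a tight, bent proton transfer the two bond orders at the hydrogen should add to under one, so that the breaking C3-H3 should stand further along than the forming O6-H3.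

Bond orders (Wiberg, IAO basis) and IAO charges are ours, at B3LYP-D3(BJ)/def2-SVP on the geometries of the RGD1 data set. The saddle point and the energies are that set's own: electronic energies at B3LYP-D3/TZVP in the gas phase, each side as the set optimised it. The set assigned the saddle point to this reaction with a trained classifier, and it reports no path followed from it at a DFT level.

What has to be known next is where H3 sits between its two partners. The optimised saddle point, in which the reacting atoms form a ring of seven atoms, shows 1.22 Å for O6-H3 and 1.66 Å for C8-N9 and 1.46 Å for C3-H3 at the transition state. On the oxygen side, the forecast of 1.42 Å for O6-H3 is 0.20 Å longer than the calculated value. The forecast of 1.25 Å for C3-H3 is 0.21 Å shorter than the calculated value.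

Do lengths alone say how far each bond has come? Shares of the change in bond order answer that: O6-H3 has made 50% of its change in bond order, and C3-H3 has made 51% of its change in bond order. Now the comparison of these two bonds. The blind forecast that C3-H3 would be further along than O6-H3 at the transition state does not hold: C3-H3 and O6-H3 are about equally far along at the transition state.

And the ring bond to nitrogen? Here C8-N9 has made 18% of its change in bond order at the transition state, and the bond order of C8-N9 at the transition state, 0.72, is larger than that of C3-H3, 0.44. On average the three forming and breaking bonds stand at 40% of their change in bond order at the transition state, and the saddle point is early.

Only now the energies. How high is the climb? The calculation finds a barrier above the reactant that comes to 19.4 kcal/mol. As for the height, the blind forecast of 8.0 kcal/mol for the barrier lies 11.4 kcal/mol under the calculated value. How do the two sides compare? Between them stands a reaction energy that comes to -46.1 kcal/mol. The way back then faces a reverse barrier of 65.6 kcal/mol above the product.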